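`Br[C:2]([CH:8]=[CH2:1])=[CH2:3].COC[CH:9]=[S:6]`

The ring in which the bonds change holds six reacting atoms at the saddle point, C1, C8, C2, C3, S6 and C9, in the reaction `Br[C:2]([CH:8]=[CH2:1])=[CH2:3].COC[CH:9]=[S:6]>>COC[C@H:9]1[CH2:1][CH:8]=[C:2](Br)[CH2:3][S:6]1`. Its shape is exo.

As drawn, from left to right, this step is a hetero-Diels-Alder reaction of a diene with a thiocarbonyl compound.

I read the two partners the way I read any scheme before planning a reaction. In `[CH2:1]=[CH:8][C:2](=[CH2:3])Br` the bromine sits on C2, and C1 and C3 are the two methylene ends. In `COC[CH:9]=[S:6]` C9 carries the methoxymethyl group and is double-bonded to S6. Two bonds form: C1-C9 and C3-S6. C9-S6 drops to a single bond, C1-C8 drops to a single bond, C2-C3 drops to a single bond, and C8-C2 rises to a double bond. The bromine stays on C2, and the methoxymethyl group stays on C9, now a ring carbon of `COC[C@H]1CC=C(Br)CS1`.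

Anyone planning with this step has practical questions. How high is the barrier to this ring? How much energy comes free on the way to the product? And how much do those two numbers depend on the level someone happens to pick?

The saddle point and the minima on both sides were optimised at B3LYP-D3(BJ)/def2-SVP; each further level here is a single point on those same structures.

For the energies, unless the sentence names something else, read every energy as electronic energy at B3LYP-D3(BJ)/def2-SVP in the gas phase and every barrier as measured from the separated molecules. The calculation finds a 3.3 kcal/mol barrier above the separated molecules, in electronic energy at B3LYP-D3(BJ)/def2-SVP in the gas phase for reaching this saddle point. All the way to the product, the step comes with a -46.2 kcal/mol reaction energy between the separate, relaxed molecules of the two sides, in electronic energy at B3LYP-D3(BJ)/def2-SVP in the gas phase.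

Take B3LYP/def2-SVP next, on the same structures. The saddle point now stands at a 12.2 kcal/mol barrier above the separated molecules, in electronic energy at B3LYP/def2-SVP//B3LYP-D3(BJ)/def2-SVP in the gas phase. Put against the starting level, going from B3LYP-D3(BJ)/def2-SVP to B3LYP/def2-SVP//B3LYP-D3(BJ)/def2-SVP, in electronic energy in the gas phase, raises the barrier, counted from the separated molecules, by 8.9 kcal/mol. The product side comes out with a -38.2 kcal/mol reaction energy between the separate, relaxed molecules of the two sides, in electronic energy at B3LYP/def2-SVP//B3LYP-D3(BJ)/def2-SVP in the gas phase.

Then the basis set changes, and the level to read is B3LYP-D3(BJ)/def2-TZVP. This single point has a 6.3 kcal/mol barrier above the separated molecules, in electronic energy at B3LYP-D3(BJ)/def2-TZVP//B3LYP-D3(BJ)/def2-SVP in the gas phase. In the same terms, going from B3LYP-D3(BJ)/def2-SVP to B3LYP-D3(BJ)/def2-TZVP//B3LYP-D3(BJ)/def2-SVP, in electronic energy in the gas phase, raises the barrier, counted from the separated molecules, by 3.0 kcal/mol. For the whole step it gives a -40.5 kcal/mol reaction energy between the separate, relaxed molecules of the two sides, in electronic energy at B3LYP-D3(BJ)/def2-TZVP//B3LYP-D3(BJ)/def2-SVP in the gas phase.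

Another functional on the original basis set remains, PBE0-D3(BJ)/def2-SVP. The saddle point here has a 2.0 kcal/mol barrier above the separated molecules, in electronic energy at PBE0-D3(BJ)/def2-SVP//B3LYP-D3(BJ)/def2-SVP in the gas phase. The product side carries a -55.7 kcal/mol reaction energy between the separate, relaxed molecules of the two sides, in electronic energy at PBE0-D3(BJ)/def2-SVP//B3LYP-D3(BJ)/def2-SVP in the gas phase. Set beside the starting level, going from B3LYP-D3(BJ)/def2-SVP to PBE0-D3(BJ)/def2-SVP//B3LYP-D3(BJ)/def2-SVP, in electronic energy in the gas phase, lowers the barrier, counted from the separated molecules, by 1.3 kcal/mol.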